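Bonds to break and make in `C[Si](C)(C)[C:1]1=[CH:8][CH2:3][N:4]=[N:2][CH2:9]1>>C[Si](C)(C)[C:1]([CH:8]=[CH2:3])=[CH2:9].[N:4]#[N:2]`: C3-N4 and C9-N2 are the two that break, and nothing gets joined that was unjoined, with the making lying in bonds already there, C3-C8, C1-C9 and N2-N4. As drawn, from left to right, this step is a retro-Diels-Alder loss of dinitrogen from a 3,6-dihydropyridazine to a diene.

Reactant, for later me. It is a six-membered ring, and going round it the atoms run C1, C8, C3, N4, N2, C9. The ring holds two double bonds, C8-C1 and N2-N4, and the methylene carbons C3 and C9 link them on either side, each tied to one ring nitrogen. The two nitrogens carry no hydrogen and no substituent. C8 has one hydrogen. C1 has no hydrogen: it carries the trimethylsilyl group, attached through silicon, and that is the one substituent on the ring. The ring is therefore unsymmetrical. C9 is bonded directly to C1, the silyl-bearing carbon, whereas C3 is bonded to C8, the hydrogen-bearing carbon. The two bonds that break thus have different neighbours: C9-N2 has the silyl-bearing carbon next door, and C3-N4 has the hydrogen-bearing one.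

Product side. The two nitrogens leave as dinitrogen, and N2-N4 rises to a triple bond. What remains is an open chain of four carbons, C9, C1, C8, C3. C3-C8 rises to a double bond, C1-C9 rises to a double bond, and C8-C1 drops to a single bond. C3 and C9 are now terminal methylene carbons bonded to carbon alone, and C1 is an inner carbon of the diene that still bears the silyl group.

Barriers from the reactant at its lowest located minimum, in electronic energy, in the gas phase, on geometries optimised at B3LYP-D3(BJ)/def2-SVP. This step's barrier is 12.6 kcal/mol at M06-2X/def2-TZVP and 13.8 kcal/mol at ωB97M-V/def2-TZVP: it moves by +1.2 kcal/mol. In its class, 326 steps computed alike, the same change comes to +1.1 kcal/mol in the median and to between +0.9 kcal/mol and +1.5 kcal/mol in eight of ten: this step lies inside that span. Add the class's median to a barrier at M06-2X/def2-TZVP: in eight of ten or more of these steps the sum lay within 0.4 kcal/mol of the barrier at ωB97M-V/def2-TZVP; on a next step of the class allow for as much. For this step the sum is 13.7 kcal/mol and the barrier at ωB97M-V/def2-TZVP 13.8 kcal/mol: 0.1 kcal/mol apart, within the allowance.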